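`C[N+:4](=[CH2:1])[N-:6]C(=O)C(F)(F)F.Brc1ccc([C:7]#[CH:3])cc1>>C[N:4]1[CH2:1][CH:3]=[C:7](c2ccc(Br)cc2)[N:6]1C(=O)C(F)(F)F`

`COC(=O)[N-:6][N+:4](C)=[CH2:1].Brc1ccc([C:7]#[CH:3])cc1>>COC(=O)[N:6]1[N:4](C)[CH2:1][CH:3]=[C:7]1c1ccc(Br)cc1`

The pair shown is made of two reactions of a single class: each time, from left to right as drawn, a 1,3-dipolar cycloaddition of an azomethine imine to an alkyne.

The single change between the two structures is one group on the carbonyl carbon: the trifluoromethyl member has a trifluoromethyl group there, and the methoxy member has a methoxy group. On the left-hand side of each reaction stand two molecules. One is the azomethine imine. Its N4 carries a positive charge, a methyl group and a double bond to the methylene carbon C1, and its N6 carries a negative charge and is bonded to N4 and to the carbonyl carbon. The other molecule is the alkyne, with a hydrogen on C3, a triple bond between C3 and C7, and a para-bromophenyl ring on C7.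

On the right-hand side of each reaction stands one neutral molecule built around a five-membered ring. The ring runs from N4 through C1, C3, C7 and N6 and back to N4. In both reactions two bonds form, C1-C3 and N6-C7. C1-N4 drops to a single bond, and C3-C7 drops to a double bond. The formal charges on N4 and N6 are gone.

The changed group stands on the carbonyl carbon, and that carbon stands on N6. On both sides of each reaction, the group is therefore one atom removed from N6, an atom whose bonds change.

Either member's reaction energy is a difference between the separate, relaxed molecules of the two sides: right-hand side less left-hand side; a difference of 1.0 kcal/mol or less is too close to call; above that, the lower reaction energy is the more negative or less positive one; the four numbers rest on the structures optimised at B3LYP-D3(BJ)/def2-SVP, on which the harmonic frequencies are computed at the same level; only the kind of energy changes; level and medium stay B3LYP-D3(BJ)/def2-SVP and the gas phase; free energy is meant at 298.15 K, with each molecule as an ideal gas at 1 atm; two molecules end as one in both reactions: translation and rotation are given up for vibration, a loss of entropy that the free energy counts and the electronic energy does not. For the reaction energy in electronic energy the calculation returns -59.7 kcal/mol for the trifluoromethyl member and -66.3 kcal/mol for the methoxy member: a difference of 6.6 kcal/mol, and the methoxy member lies lower. The trifluoromethyl member's reaction energy in free energy amounts to -41.2 kcal/mol, the methoxy member's to -48.7 kcal/mol: the methoxy member is lower in reaction energy by 7.5 kcal/mol. The difference, the methoxy member's reaction energy less the trifluoromethyl member's, is what a formal exchange would cost or give: the methoxy member's reaction forwards together with the trifluoromethyl member's backwards. As the kind of energy changes, the trifluoromethyl member's reaction energy shifts by +18.5 kcal/mol, the methoxy member's by +17.6 kcal/mol; the difference between the two changes by 0.9 kcal/mol, from -6.6 kcal/mol to -7.5 kcal/mol. For 263 counted pairs from 257 reactions of the class, by size, reaction energies shift by 18.0 kcal/mol in the median and differences change by 0.5 kcal/mol; eight in ten differences change by no more than 1.0 kcal/mol; of 197 pairs with a lower member in electronic energy, that member is still the lower in free energy in 194, the other one in none, and the call is too close in 3; this pair is one of the pairs counted for the class. If a pair is a new one of this class, estimate the difference in free energy by the one in electronic energy; eight times out of ten the two lie within 1.0 kcal/mol; in 194 of the 197 ranked pairs the lower member stays the same; for a single reaction energy the median shift is 18.0 kcal/mol: at least twice a difference's 0.5 kcal/mol; the counts compare one setting with the other and give no verdict on the harmonic treatment. In this pair the difference changes by 0.9 kcal/mol, within the rule's 1.0 kcal/mol; the ranking is the same both times: the methoxy member lies lower in electronic energy and in free energy.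

How often such an estimate holds was counted on some computed cases of the class; for further cases it may hold less often.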